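`CC[N+:5](=[CH2:8])[O-:7].C/[CH:1]=[CH:2]/C(F)(F)F>>CC[N:5]1[CH2:8][C@@H:1](C)[C@H:2](C(F)(F)F)[O:7]1`

`CC[N+:5](=[CH2:8])[O-:7].C/[CH:1]=[CH:2]/C>>CC[N:5]1[CH2:8][C@@H:1](C)[C@H:2](C)[O:7]1`

Each of the two reactions drawn here, read from left to right, is a 1,3-dipolar cycloaddition of a nitrone to an alkene.

The single change between the two structures is the group on C2 of the alkene: a trifluoromethyl group in the trifluoromethyl member, a methyl group in the methyl member. The rest of the two drawings is identical. Each member starts from one nitrone, with an ethyl group on N5, a methylene end C8 joined to N5 by a double bond, and O7 joined to N5 by a single bond; N5 bears a formal positive charge and O7 a formal negative one. The alkene has a double bond between C1 and C2, each carbon bearing one hydrogen, with a methyl group on C1 and the changed group on C2, trans across the double bond. In both members two new bonds form, C8-C1 and O7-C2, and no bond breaks. C8-N5 drops to a single bond, and C1-C2 drops to a single bond. The changed group sits directly on C2, an atom that gains a bond. The products are isoxazolidines, neutral rings of five atoms running N5, C8, C1, C2, O7 and back to N5. The ethyl group stays on N5, and C1 and C2 are stereocentres.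

Each structure is the one optimised at B3LYP-D3(BJ)/def2-SVP, whatever the level of its energy; every barrier below is an electronic energy in the gas phase; for either member a barrier is the height above the separated molecules; which barrier is the lower is said only for gaps over 1.0 kcal/mol. For the trifluoromethyl member the barrier at B3LYP/def2-SVP is 14.4 kcal/mol, for the methyl member it is 16.0 kcal/mol, a gap of 1.6 kcal/mol with the trifluoromethyl member as the lower. At B3LYP-D3(BJ)/def2-SVP one finds a barrier of 6.6 kcal/mol for the trifluoromethyl member and of 8.3 kcal/mol for the methyl member: the two lie 1.7 kcal/mol apart, and the trifluoromethyl member has the lower barrier. Set against B3LYP/def2-SVP, B3LYP-D3(BJ)/def2-SVP moves the trifluoromethyl member's barrier by -7.8 kcal/mol and the methyl member's by -7.7 kcal/mol; the gap between the two, counted as the methyl member's barrier less the trifluoromethyl member's, changes from +1.6 kcal/mol to +1.7 kcal/mol, by 0.1 kcal/mol. With 348 pairs of 443 reactions of this class counted, a barrier's move has a median size of 8.8 kcal/mol, a gap's move one of 0.5 kcal/mol, and eight of ten gaps move by no more than 0.9 kcal/mol; where the gap is called at B3LYP/def2-SVP, in 245 pairs, the order holds at B3LYP-D3(BJ)/def2-SVP in 228, turns in none and is too close to call in 17; this pair is one of those counted. Should a further pair of this class come up, the estimate of the gap at B3LYP-D3(BJ)/def2-SVP is the gap at B3LYP/def2-SVP, to within 0.9 kcal/mol in eight cases of ten; against a gap's 0.5 kcal/mol, a barrier's own median move is 8.8 kcal/mol: twice as much or more; these numbers are on the change of level alone, not on how true either level is. This pair's gap moves by 0.1 kcal/mol, within the allowance of 0.9 kcal/mol; the order of the two holds, with the trifluoromethyl member the lower at B3LYP/def2-SVP as at B3LYP-D3(BJ)/def2-SVP.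

How often such an estimate holds was counted on some computed cases of the class; for further cases it may hold less often.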